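`C1CC1[NH2+:6][BH3-:4].C[C:8](CC(F)F)=[O:7]>>C1CC1[NH:6][BH2:4].C[C@@H:8](CC(F)F)[OH:7]`

`CCC[NH2+:6][BH3-:4].C[C:8](CC(F)F)=[O:7]>>CCC[NH:6][BH2:4].C[C@@H:8](CC(F)F)[OH:7]`

One class holds both reactions shown: taken from left to right as drawn, either one is a transfer of two hydrogens from an amine borane to a carbonyl group.

The cyclopropyl member and the propyl member use one and the same ketone and give one and the same alcohol. The ketone carries a methyl group and a difluoroethyl group on its carbonyl carbon, C8, and the alcohol is drawn with a defined configuration at C8. On the left-hand side of each reaction, the ketone stands beside an amine borane. There, N6 carries H6, a second hydrogen and one carbon group, and it is bonded to B4, which carries H4 and two further hydrogens. N6 is drawn with a positive formal charge and B4 with a negative one. On the right-hand side, the alcohol stands beside a neutral boron-nitrogen compound in which N6 has one hydrogen and B4 has two. The right-hand side has two bonds that the left-hand side does not: H4-C8 and H6-O7. The bonds B4-H4 and H6-N6 are gone, and C8-O7 drops to a single bond. The cyclopropyl member has a ring of three carbons as its changed group. The propyl member has an open chain of three carbons in that place. On both sides of each reaction, this group sits directly on N6, an atom whose bonds change.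

The four reaction energies are electronic energies, computed at B3LYP-D3(BJ)/def2-SVP; a reaction energy is, for both members, the difference between the separate, relaxed molecules of the two sides, left-hand side subtracted from right-hand side; structures are not part of the comparison: reactants and products are the gas-phase ones in both media; reaction energies are ranked with their signs, the more negative being the lower, and not ranked at 1.0 kcal/mol or less apart.

For the reaction energy in the gas phase the calculation returns -19.5 kcal/mol for the cyclopropyl member and -18.9 kcal/mol for the propyl member; with a difference of 0.6 kcal/mol no lower member is named.

Taken in a conductor-like polarizable continuum model of acetonitrile, the reaction energy is -11.0 kcal/mol in the cyclopropyl member's case and -8.8 kcal/mol in the propyl member's: a difference of 2.2 kcal/mol, and the cyclopropyl member lies lower.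

Subtracting the cyclopropyl member's reaction energy from the propyl member's gives the energy of a formal exchange: the propyl member's reaction forwards, the cyclopropyl member's backwards.

The shifts from the gas phase to the conductor-like model of acetonitrile are +8.5 kcal/mol (the cyclopropyl member) and +10.1 kcal/mol (the propyl member): the difference goes from +0.6 kcal/mol to +2.2 kcal/mol, a change of 1.6 kcal/mol.

For 271 counted pairs from 249 reactions of the class, one reaction energy shifts by 10.4 kcal/mol and a pair's difference by 0.6 kcal/mol (median sizes); in eight pairs out of ten the difference changes by 1.3 kcal/mol at most; of 198 pairs with a lower member in the gas phase, that member is still the lower in the conductor-like model of acetonitrile in 183, the other one in 1, and the call is too close in 14; this pair is one of the pairs counted for the class.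

In the case of one more pair from this class, the difference in the gas phase is kept as the estimate in the conductor-like model of acetonitrile, with 1.3 kcal/mol either way covering eight cases out of ten; the ranking is kept in 183 of 198 ranked pairs; a difference changes by 0.6 kcal/mol in the median, a reaction energy on its own shifts by 10.4 kcal/mol: at least twice as much; the accuracy of the continuum model is not what these counts test.

Held against that rule, this pair's difference changes by 1.6 kcal/mol, outside the rule's 1.3 kcal/mol; and a ranking is possible in the conductor-like model of acetonitrile (the cyclopropyl member lower) but not in the gas phase.

How often such an estimate holds was counted on some computed cases of the class; for further cases it may hold less often.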